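How high is the barrier when one aromatic ring has to swing through the plane of its neighbour? We put two drawings on the board: `O([CH2:8][c:1]1ccc[cH:6][c:7]1-[c:4]1[n:3]2nc(NC(C3CC3)=O)nc2cc[cH:5]1)C(C)(C)C`, compound P, and `CN([CH2:12][c:14]1[c:11]([cH:9]cc(NC(C2(C(Nc3ccc(cc3)F)=O)CC2)=O)c1)-[c:16]1[c:15]2c(cc[cH:10]1)[nH]nc2N)C`, compound Q. Each shows a rotation about the bond linking two aromatic rings, through the plane. We start by naming our tool. Behind the structures and energies stands a neural network potential named OrbMol v2. Now we read the drawings. Both axes, C7-C4 and C11-C16, join a benzene ring to a fused pair of rings, and we walk round the atoms flanking each axis. Next to the axis of compound P, N3 belongs to a fused ring, C5 bears a hydrogen, C1 bears a methylene carbon and C6 bears a hydrogen. Next to the axis of compound Q, C15 belongs to a fused ring, C10 bears a hydrogen, C14 bears a methylene carbon and C9 bears a hydrogen. Laid side by side, the two sets line up atom for atom, and the one place they part is the ring-fusion atom, nitrogen against carbon. These molecules differ in more than the groups next to the axis. In compound P the methylene carries a tert-butoxy group and the triazole ring carries a cyclopropane carboxamide. In compound Q the methylene carries a dimethylamino group, the pyrazole ring carries an amino group, and the benzene ring holds an amide arm that runs through a cyclopropane to a fluorophenyl end.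

We hold the benzene ring still in our minds and swing the fused pair about the axis. As the rings pass through the plane, each flanking atom on one ring meets a flanking atom on the other, two edges at once. We take compound P first. Before the turn the angle between the two ring planes of compound P is about 75°, at the transition state 4°, after the turn about 55°. At the transition state C1 of compound P faces C5 and C6 faces N3. At the saddle point, where C1 of compound P meets C5, H8···H5 is down to 1.81 Å. Then we do the same walk for compound Q. Before the turn the angle between the two ring planes of compound Q is about 80°, at the saddle point 10°, after the turn about 65°. Going through the plane brings C14 of compound Q past C10 and C9 past C15. On the edge where C14 of compound Q faces C10, the closest contact at the transition state is H12···H10 at 1.76 Å. One way over the top was computed per molecule, and others may exist. Before any energy goes up, we recall what stands behind our figures. The potential was trained to match ωB97M-V/def2-TZVPD. Now we set up the energy axis on the board. The zero is the starting form, in gas-phase electronic energy. In our two columns we write a climb of 11.3 kcal/mol to the saddle point for compound P and a 21.0 kcal/mol barrier for compound Q. Each barrier comes from one starting conformer only. End minus start of compound P comes to 0.7 kcal/mol, and the two count as level. End minus start of compound Q comes to 0.6 kcal/mol, and the two count as level. Compound P passes over a barrier 9.7 kcal/mol lower than that of compound Q.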